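What does the step `[CH3:9][OH:3].CC(C)(C)C/[CH:4]=[N:8]/C>>[CH2:9]=[O:3].CC(C)(C)C[CH2:4][NH:8]C` make and break, and how high is its barrier? The step drawn here, read from left to right, is an uncatalysed transfer of two hydrogens from an alcohol to an imine.

Two bonds have to form, H9-C4 and H3-N8, and two have to break, H9-C9 and O3-H3. In the same step C9-O3 rises to a double bond and C4-N8 drops to a single bond. The alcohol is methanol, `[CH3:9][OH:3]`. Its carbon C9 bears three hydrogens, and H9 is the one of these that leaves. Its oxygen O3 bears H3. The two atoms that give up a hydrogen are neighbours, joined by a single bond. The imine is `C/[N:8]=[CH:4]/CC(C)(C)C`. Its reacting atoms C4 and N8 are neighbours as well, joined by the double bond as drawn. C4 carries one hydrogen and a methylene group, and that methylene group carries a tert-butyl group. N8 carries a methyl group, drawn trans to the methylene group across the double bond. Neither molecule carries a formal charge, and neither contains a ring. H9 goes from carbon to carbon, from C9 to C4. H3 goes from oxygen to nitrogen, from O3 to N8. The methyl group, the methylene group and the tert-butyl group stand as drawn on both sides of the reaction. The products are formaldehyde, `[CH2:9]=[O:3]`, in which C9 has two hydrogens left and its new double bond to O3, and the secondary amine `C[NH:8][CH2:4]CC(C)(C)C`, in which C4 now bears the former H9 and N8 now bears the former H3.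

Counted from the separated molecules: electronic energies, gas phase, geometries from B3LYP-D3(BJ)/def2-SVP throughout. This step's barrier is 29.9 kcal/mol at M06-2X/def2-TZVP and 29.8 kcal/mol at ωB97M-V/def2-TZVP: it moves by -0.1 kcal/mol. In its class, 62 steps computed alike, the same change comes to -0.2 kcal/mol in the median and to between -0.7 kcal/mol and +0.1 kcal/mol in eight of ten: this step lies inside that span. Between M06-2X/def2-TZVP and ωB97M-V/def2-TZVP the class's median move is small, -0.2 kcal/mol: on a next step of this class computed alike it is the allowance that counts: 0.5 kcal/mol around the barrier at M06-2X/def2-TZVP with the median added, as in eight of ten or more of these steps. For this step too the sum came within the allowance: 29.7 kcal/mol, 0.1 kcal/mol from its barrier at ωB97M-V/def2-TZVP; without the median added the miss is 0.1 kcal/mol; this step is itself among the 62 steps counted.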